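`C[N:5]=[N+:1]=[N-:2].c1cc([C:7]#[CH:6])ccn1`

Five atoms make up the ring in which the bonds change: N5, N1 and N2 from one partner, C6 and C7 from the other. The step as drawn runs `C[N:5]=[N+:1]=[N-:2].c1cc([C:7]#[CH:6])ccn1>>C[n:5]1[n:1][n:2][c:7](-c2ccncc2)[cH:6]1`. The step drawn here, read from left to right, is a 1,3-dipolar cycloaddition of an azide to an alkyne.

In the azide, N5 carries a methyl group and is joined to the central N1, which bears a formal positive charge, while the terminal N2 bears a formal negative charge. In the alkyne, C6 and C7 are the two carbons of the triple bond: C6 carries a hydrogen, and C7 is joined to a pyridine ring at the carbon opposite the ring nitrogen. Comparing the two sides of the arrow, two new bonds form, N5-C6 and N2-C7. Each joins an end of the azide chain to an end of the triple bond, so a ring closes. In the drawn product that ring holds three nitrogens and two carbons, in the sequence N5, N1, N2, C7, C6. The methyl group stays on N5, the pyridine ring stays on C7, and the hydrogen stays on C6. Every atom of both partners remains in the product, and no connection between atoms is lost.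

Three things stay open in the structures: the place of the transition state on the path, its height, and how far the forming bonds have come there. Energies are given in electronic energy at B3LYP-D3(BJ)/def2-SVP in the gas phase and a barrier is counted from the complex of the two partners, unless something else is named. By bond order is meant the Wiberg bond order in the IAO basis.

Where does the transition state lie? The transition state comes at 30% of the stretch of the path in which the bonds change. Two pairs of atoms call for a look there, N5 with C6 and N2 with C7: at 30% of the stretch of the path in which the bonds change, the electronic energy at B3LYP-D3(BJ)/def2-SVP in the gas phase is 19.3 kcal/mol above the complex of the two partners, with N5-C6 at 2.12 Å (bond order 0.31), N2-C7 at 2.29 Å (0.25).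

How high is the barrier? The calculation arrives at a barrier that comes to 19.3 kcal/mol in electronic energy above the complex of the two partners at B3LYP-D3(BJ)/def2-SVP in the gas phase. Beside it stands a barrier that comes to 23.0 kcal/mol in electronic energy above the complex of the two partners at ωB97M-V/def2-TZVP//B3LYP-D3(BJ)/def2-SVP in the gas phase.

How far have the forming bonds N5-C6 and N2-C7 come at the transition state? At the transition state the two forming bonds stand, on average, at 21% of their change in bond order; under 40% counts as early and over 60% as late, so it is early; the per cent of the stretch measures something else, the place on the way. The path runs in one stage.

The bonds to look at stay N5-C6 and N2-C7: at 75% of the stretch of the path in which the bonds change, the electronic energy at B3LYP-D3(BJ)/def2-SVP in the gas phase is 20.5 kcal/mol below the complex of the two partners, with N5-C6 at 1.60 Å (bond order 0.98), N2-C7 at 1.76 Å (0.90). From the point at 75% of that stretch the energy has 51.3 kcal/mol yet to fall to the minimum at the product end of the path. For the step the calculation gives a reaction energy that comes to -71.8 kcal/mol in electronic energy between the minima at the two ends of the path at B3LYP-D3(BJ)/def2-SVP in the gas phase.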